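One group separates `CO[C:6]1=[C:7](F)[CH2:3][C:8](=O)[O:4][CH2:9]1` from `CO[C:6]1=[C:7](OC)[CH2:3][C:8](=O)[O:4][CH2:9]1`: C7 carries a fluoro group in the first ring and a methoxy group in the second. Both rings lose carbon dioxide, drawn for the fluoro member as `CO[C:6]1=[C:7](F)[CH2:3][C:8](=O)[O:4][CH2:9]1>>CO[C:6]([C:7](F)=[CH2:3])=[CH2:9].O=[C:8]=[O:4]`. In each, C3-C8 breaks, C9-O4 breaks, C3-C7 rises to a double bond, C6-C9 rises to a double bond, C8-O4 rises to a double bond and C7-C6 drops to a single bond. C7 keeps all three of its neighbours, yet it is a reacting atom, and it stands next to C3, one end of a breaking bond. C9, the carbon end of the other breaking bond, is joined to C6, the neighbour of C7.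

What has to be known? Does the swap at C7 touch the barrier at all, and by how much? Does it reach C3-C8 alone, or C9-O4 as well?

Before any energy can be read, its terms need fixing: unless something else is named, an energy here is an electronic energy at ωB97M-V/def2-TZVP on geometries from B3LYP-D3(BJ)/def2-SVP in the gas phase, and a barrier is counted from the reactant at its lowest located minimum. The barrier comes now: from the fluoro member to the methoxy member the barrier in electronic energy above the reactant at its lowest located minimum at ωB97M-V/def2-TZVP//B3LYP-D3(BJ)/def2-SVP in the gas phase goes down by 8.4 kcal/mol, from 44.3 kcal/mol to 35.9 kcal/mol.

The next thing to establish is how each breaking bond stands at the transition state. The bond orders are of Wiberg's kind, in the IAO basis, at B3LYP-D3(BJ)/def2-SVP. The bond to examine now is C3-C8, one atom from the varied group. How long is it there? C3-C8 at the transition state of the fluoro member, 1.71 Å, is longer than that bond at the transition state of the methoxy member, 1.64 Å. How far has it come in bond order? The share of its change in bond order that C3-C8 has made at the transition state of the fluoro member, 28%, is larger than that at the transition state of the methoxy member, 19%.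

And the bond on the other side of the ring? The optimised structures show C9-O4 at 2.15 Å at the transition state of the fluoro member and C9-O4 at 2.12 Å at the transition state of the methoxy member. Its bond order needs the same check: the share of its change in bond order that C9-O4 has made at the transition state of the fluoro member, 68%, and that at the transition state of the methoxy member, 66%, are about the same.

Within each member, which breaking bond has moved on the more? At the transition state of the fluoro member, C9-O4 is further along than C3-C8, and C9-O4 is further along than C3-C8 at the transition state of the methoxy member. Where on the path does the saddle point stand? The transition state is central in both members.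

Where does the step end? The reaction energy in electronic energy between the separate, relaxed molecules of the two sides at ωB97M-V/def2-TZVP//B3LYP-D3(BJ)/def2-SVP in the gas phase for the methoxy member, -7.2 kcal/mol, is lower than that for the fluoro member, -5.3 kcal/mol.

A sceptic also asks for a second set of energies on these structures. The barrier in electronic energy above the reactant at its lowest located minimum at B3LYP-D3(BJ)/def2-SVP in the gas phase for the fluoro member, 39.8 kcal/mol, is higher than that for the methoxy member, 32.0 kcal/mol.

Do the barrier and the C3-C8 distance at the transition state go together in this pair?

In this pair the lower barrier in electronic energy above the reactant at its lowest located minimum at ωB97M-V/def2-TZVP//B3LYP-D3(BJ)/def2-SVP in the gas phase goes with the shorter C3-C8 distance at the transition state.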